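Six reacting atoms make up the ring at the saddle point of `C/[CH:4]=[CH:9]/[CH:6]=[CH2:8].CC[C:2]#[C:3]C(C)=O>>CC[C:2]1=[C:3](C(C)=O)[C@H:4](C)[CH:9]=[CH:6][CH2:8]1`: C4, C9, C6 and C8 of the diene, C2 and C3 of the alkyne. What do the drawn structures require? C8 is a methylene end and C2 carries the ethyl group, and C8-C2 forms. C4 carries the methyl group, C3 carries the acetyl group, and C4-C3 forms. That makes two new bonds. C8-C6 and C9-C4 drop to single bonds, and C6-C9 rises to a double bond. C2-C3 is drawn triple on the left and double on the right.

The step drawn here, read from left to right, is a Diels-Alder reaction with an alkyne as the dienophile. Turning an acyl group about its bond to the alkyne carbon can give more than one saddle point, and only one of them is given here, so its barrier is not shown to be the lowest; in a check of twelve reactions of ester and ketone alkynes (b3lyp-d3bj with def2-svp, three starts each, one group turned) two or three were found, the next about as high as the lowest on ten.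

A sceptic asks next where the structures come from. The saddle point and the minima on both sides were optimised at B3LYP-D3(BJ)/def2-SVP, and every other level is a single point on those structures. How far does a barrier differ from one level to the next, and how high does it stand at each? One convention comes into play here: unless the sentence names something else, read every energy as electronic energy at B3LYP-D3(BJ)/def2-SVP in the gas phase and every barrier as measured from the separated molecules.

Take the shifts before the barriers themselves. The first check keeps the basis set of the optimisation: set against B3LYP-D3(BJ)/def2-SVP, B3LYP/def2-SVP//B3LYP-D3(BJ)/def2-SVP raises the barrier, counted from the separated molecules, by 11.0 kcal/mol; both barriers are in electronic energy in the gas phase. A second check stays on that basis set: set against B3LYP-D3(BJ)/def2-SVP, PBE0-D3(BJ)/def2-SVP//B3LYP-D3(BJ)/def2-SVP lowers the barrier, counted from the separated molecules, by 1.4 kcal/mol; both barriers are in electronic energy in the gas phase. The third check uses a basis set of its own: set against B3LYP-D3(BJ)/def2-SVP, M06-2X/6-31G(d)//B3LYP-D3(BJ)/def2-SVP raises the barrier, counted from the separated molecules, by 3.4 kcal/mol; both barriers are in electronic energy in the gas phase.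

What, then, is the height at each level? In the calculation, the level of the optimisation carries a 12.3 kcal/mol barrier in electronic energy above the separated molecules at B3LYP-D3(BJ)/def2-SVP in the gas phase. The first check comes out with a 23.3 kcal/mol barrier in electronic energy above the separated molecules at B3LYP/def2-SVP//B3LYP-D3(BJ)/def2-SVP in the gas phase. The second has a 10.9 kcal/mol barrier in electronic energy above the separated molecules at PBE0-D3(BJ)/def2-SVP//B3LYP-D3(BJ)/def2-SVP in the gas phase. The third has a 15.7 kcal/mol barrier in electronic energy above the separated molecules at M06-2X/6-31G(d)//B3LYP-D3(BJ)/def2-SVP in the gas phase.

How far apart do the two sides of the step lie? The level of the optimisation has a reaction energy that comes to -60.2 kcal/mol in electronic energy between the separate, relaxed molecules of the two sides at B3LYP-D3(BJ)/def2-SVP in the gas phase. Next in the same order stands a reaction energy that comes to -48.4 kcal/mol in electronic energy between the separate, relaxed molecules of the two sides at B3LYP/def2-SVP//B3LYP-D3(BJ)/def2-SVP in the gas phase. Then comes a reaction energy that comes to -69.7 kcal/mol in electronic energy between the separate, relaxed molecules of the two sides at PBE0-D3(BJ)/def2-SVP//B3LYP-D3(BJ)/def2-SVP in the gas phase. The remaining entry is a reaction energy that comes to -63.5 kcal/mol in electronic energy between the separate, relaxed molecules of the two sides at M06-2X/6-31G(d)//B3LYP-D3(BJ)/def2-SVP in the gas phase. Outside that comparison, ωB97M-V/def2-TZVP, which benchmarks usually find more accurate, gives this step a barrier of 19.4 kcal/mol and a reaction energy of -59.1 kcal/mol on the same geometries.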